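`CS(=O)(=O)[C:2]([CH:6]=[CH2:7])=[CH2:4].C[C:1](C)=[CH:5][N+](=O)[O-]`

Exam question: how high is the barrier of this step, and what does that figure depend on?

The bonds change in a ring of six atoms, C7, C6, C2, C4, C5 and C1, in the reaction `CS(=O)(=O)[C:2]([CH:6]=[CH2:7])=[CH2:4].C[C:1](C)=[CH:5][N+](=O)[O-]>>CS(=O)(=O)[C:2]1=[CH:6][CH2:7][C:1](C)(C)[C@H:5]([N+](=O)[O-])[CH2:4]1`. The step drawn here, read from left to right, is a Diels-Alder reaction. The transition state is endo, the reference group being the nitro group. In the drawn structures the diene carries the methylsulfonyl group on C2, and the other partner carries two methyl groups on C1 and the nitro group on C5. C7-C1 and C4-C5 are the two new bonds. C1-C5, C2-C4 and C7-C6 each drop to a single bond, and C6-C2 rises to a double bond.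

How high is the saddle point above the starting molecules? How does that number move from one kind of energy to the next? And from which starting point is it counted?

Here energies are given in electronic energy at ωB97M-V/def2-TZVP//B3LYP-D3(BJ)/def2-SVP in the gas phase and a barrier is counted from the separated molecules, unless something else is named. The calculation finds a 19.7 kcal/mol barrier at ωB97M-V/def2-TZVP//B3LYP-D3(BJ)/def2-SVP in the gas phase, in electronic energy, above the separated molecules. Zero-point energy comes next, with a 21.5 kcal/mol barrier at ωB97M-V/def2-TZVP//B3LYP-D3(BJ)/def2-SVP in the gas phase, in electronic energy with zero-point energy, above the separated molecules. Enthalpy stands at a 20.6 kcal/mol barrier at ωB97M-V/def2-TZVP//B3LYP-D3(BJ)/def2-SVP in the gas phase, in enthalpy, above the separated molecules. Free energy is the next kind, and here the step has a 35.9 kcal/mol barrier at ωB97M-V/def2-TZVP//B3LYP-D3(BJ)/def2-SVP in the gas phase, in free energy (harmonic, 1 atm), above the separated molecules. The treatment of low modes is the next setting, which brings a 36.3 kcal/mol barrier at ωB97M-V/def2-TZVP//B3LYP-D3(BJ)/def2-SVP in the gas phase, in free energy (low modes after Grimme, 1 atm), above the separated molecules. A standard state names the reference concentration of each dissolved species to which a free energy refers. With the standard state changed to a concentration, the harmonic treatment gives a 34.0 kcal/mol barrier at ωB97M-V/def2-TZVP//B3LYP-D3(BJ)/def2-SVP in the gas phase, in free energy (harmonic, 1 M), above the separated molecules, and the low-mode treatment gives a 34.4 kcal/mol barrier at ωB97M-V/def2-TZVP//B3LYP-D3(BJ)/def2-SVP in the gas phase, in free energy (low modes after Grimme, 1 M), above the separated molecules.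

The starting point is the remaining question. The two partners also meet in a complex, the minimum at the reactant end of the path, and a count can start from there. From this minimum the step has a 25.0 kcal/mol barrier at ωB97M-V/def2-TZVP//B3LYP-D3(BJ)/def2-SVP in the gas phase, in electronic energy, above the complex of the two partners. In free energy the same minimum leads to a 30.3 kcal/mol barrier at ωB97M-V/def2-TZVP//B3LYP-D3(BJ)/def2-SVP in the gas phase, in free energy (harmonic, 1 atm), above the complex of the two partners. How far apart do the two zeros lie? Counted from the complex of the two partners the barrier in electronic energy at B3LYP-D3(BJ)/def2-SVP in the gas phase is 8.0 kcal/mol higher than counted from the separated molecules. The depth of the complex is no sharp number here: in a double-zeta basis close partners borrow each other's basis functions, and that lowers both the complex and the transition state by a few kcal/mol against the separated molecules.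

The step has a reaction energy of -41.4 kcal/mol at B3LYP-D3(BJ)/def2-SVP in the gas phase, in electronic energy, between the minima at the two ends of the path. The step shows a reaction energy of -46.8 kcal/mol at ωB97M-V/def2-TZVP//B3LYP-D3(BJ)/def2-SVP in the gas phase, in electronic energy, between the minima at the two ends of the path.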